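`n1n[nH]nc1C(=O)N(c1c(O)c(OC)cc(Br)[c:6]1)C[CH:8]=[CH2:5]`

C5-C6 is the bond to be made, and no drawn bond has to break, in `n1n[nH]nc1C(=O)N(c1c(O)c(OC)cc(Br)[c:6]1)C[CH:8]=[CH2:5]>>C1N(C(=O)c2nn[nH]n2)c2[c:6]([CH2:5][CH:8]1)c(Br)cc(OC)c2O`. C5-C8, a double bond in the reactant, drops to a single bond. What happens here is an attack of an aryl radical on an allyl group that makes a six-membered ring.

Which groups sit on the reacting atoms? C6 is a ring carbon that bears no hydrogen, and its two neighbours in the ring are the carbon with the bromine and the carbon with the amide nitrogen. C5 is the methylene end of the allyl group. C8 is the inner carbon of that group, joined through a further methylene to the same nitrogen, which also carries a carbonyl group with a tetrazole ring. In the product, C8 is drawn as the radical centre.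

How long are the reacting bonds at the saddle point? The computation gives C5-C6 measuring 2.39 Å at the saddle point and C5-C8 measuring 1.34 Å in the transition structure.

And what are the lengths in the two minima? The double bond of the reactant shows C5-C8 of length 1.32 Å at the path's reactant end. The closed ring has a C5-C8 distance of 1.49 Å at the end of the path and C5-C6 measuring 1.51 Å in the path's last minimum.

What is the barrier? For the energies, barriers count from the starting minimum, as gas-phase electronic energy. Both geometries and energies come from OrbMol v2 (a neural network potential). The step faces a barrier that comes to 2.4 kcal/mol. The barrier comes from a single initial conformer.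

Where does the step come out? Its balance is a reaction energy of -41.8 kcal/mol from the first minimum to the last. The potential was fitted to ωB97M-V/def2-TZVPD.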